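Bonds to make and break, by label, start from the drawing: `Cl[C:5]#[N+:4][N-:9]c1ccccc1.Fc1ccccc1[C:3]#[CH:1]>>Fc1ccccc1-[c:3]1[n:9](-c2ccccc2)[n:4][c:5](Cl)[cH:1]1`. The step drawn here, read from left to right, is a 1,3-dipolar cycloaddition of a nitrile imine to an alkyne. C5-C1 and N9-C3 are the two new bonds on the product side, and no bond is gone outright. With the product ring written in alternating form, C5-N4 drops to a double bond from a triple bond. C1-C3 drops to a double bond from a triple bond as well. The molecule `Cl[C:5]#[N+:4][N-:9]c1ccccc1` is an open chain: chlorine on C5, C5 triple-bonded to N4, N4 singly bonded to N9, and a phenyl ring on N9. N4 carries the formal positive charge and N9 the formal negative charge. In the other molecule, `[CH:1]#[C:3]c1ccccc1F`, the triple bond runs between C1 and C3. C1 is a terminal carbon carrying one hydrogen. C3 carries a phenyl ring with a fluorine on the ring carbon adjacent to the point of attachment. The product `Fc1ccccc1-[c:3]1[cH:1][c:5](Cl)[n:4][n:9]1-c1ccccc1` is a neutral pyrazole, a ring of five atoms. In it the chlorine-bearing C5 is bonded to the hydrogen-bearing C1, and N9, with its phenyl ring, is bonded to C3, with its fluorinated ring. A reaction energy is the difference between the separate, relaxed molecules of the two sides; the comparison is of electronic energies in the gas phase; only the level of the energy changes: the geometries are those of B3LYP-D3(BJ)/def2-SVP. The reaction energy of this step is -102.3 kcal/mol at B3LYP/def2-SVP, -112.3 kcal/mol at B3LYP-D3(BJ)/def2-SVP, a shift of -10.0 kcal/mol. Among the 384 steps counted for this class, the same change of level shifts the reaction energy by -7.7 kcal/mol in the median, by -9.7 kcal/mol to -5.3 kcal/mol in eight of ten; among those counted, this step lies under that span. With a further step of this class in hand, take 7.7 kcal/mol off the value at B3LYP/def2-SVP, and the result estimates its reaction energy at B3LYP-D3(BJ)/def2-SVP, with a margin of 2.4 kcal/mol (how far the span above reaches from its median); it is the shift's spread that the margin measures: how near either level comes to the true value is another matter. Applied to this step, the rule turns -102.3 kcal/mol into -110.0 kcal/mol (less 7.7 kcal/mol); at B3LYP-D3(BJ)/def2-SVP the calculation gives -112.3 kcal/mol; the difference, 2.3 kcal/mol, is inside the margin; since the margin is the span's longer side, a step beyond the end nearer the median can still lie inside it.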